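Let us put on the board what the forecaster could see. It had the structures, the list of bonds that change, the level and the medium. It had no number from the calculation.

The reactant is `COCC(C)C`, with labels `C[CH:8](C)[CH2:1][O:7][CH3:3]`. Reading round the drawing, H3 sits on C3, C3 is bonded to O7, O7 to C1, C1 to C8, and C8 carries H8 and two methyl groups. Close the gap between H3 and H8 and we have a ring of six atoms. In that ring C3-H3 breaks, C8-H8 breaks and O7-C1 breaks, while H3-H8 forms. What leaves is `C=O`, `C=C(C)C` and `[H][H]`: one molecule goes to three.

Now the forecaster's line of thought. It reasoned that nothing is charged and no radical is set free, so that the electrons would move round the ring. The forecaster judged the elimination to be costly, since two bonds from carbon to hydrogen and a carbon-oxygen single bond would be given up against one bond between the hydrogens and two pi bonds. It thought the overlap around the two hydrogens would be poor. The forecaster argued that the tertiary C8-H8 should be the weaker of the two bonds to hydrogen, and that the methyl groups would support the developing alkene and ease the climb somewhat. It reasoned that the oxygen lone pair would help H3 to leave as the carbonyl develops. For the geometry, the forecaster expected both bonds to hydrogen to be stretched, with C8-H8 expected to be stretched somewhat more than C3-H3. On the position of the saddle point, the forecaster reasoned that breaking one molecule into three would cost much energy, so it guessed a late transition state.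

We turn to the saddle point itself. The calculation gives 0.94 Å for H3-H8 and 1.45 Å for C8-H8 and 2.15 Å for O7-C1 and 1.47 Å for C3-H3 at the transition state. For reference, the same two bonds to hydrogen start as C8-H8 at 1.11 Å at the reactant end of the path and C3-H3 at 1.11 Å. As for how the changes are spread along the path, along the path the bonds change in one stage, and along the path C8-H8 and C3-H3 change together.

How far has each bond gone? A word on definitions: the charges are IAO charges and the bond orders are of Wiberg's kind, in the IAO basis, at B3LYP-D3(BJ)/def2-SVP. In those terms, C8-H8 has covered 60% of the way to its product bond order at the transition state, and C3-H3 has covered 59% of the way to its product bond order. The calculation also finds that C8-H8 and C3-H3 are about equally far along at the transition state. For the carbon-oxygen bond, O7-C1 has covered 68% of the way to its product bond order at the transition state, whereas H3-H8 has covered 47% of the way to its product bond order. Over the whole ring, the four forming and breaking bonds have made 58% of their change in bond order on average, and the calculation gives a synchronicity of 0.93 at the transition state.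

Now we need the energy, and a convention for it: what follows is electronic energy at ωB97M-V/def2-TZVP on geometries from B3LYP-D3(BJ)/def2-SVP in the gas phase wherever nothing else is named, with each barrier counted from the minimum at the reactant end of the path. The calculation gives a barrier of 81.7 kcal/mol in electronic energy above the minimum at the reactant end of the path at ωB97M-V/def2-TZVP//B3LYP-D3(BJ)/def2-SVP in the gas phase. For the whole fragmentation it gives a reaction energy of 42.1 kcal/mol in electronic energy between the minima at the two ends of the path at ωB97M-V/def2-TZVP//B3LYP-D3(BJ)/def2-SVP in the gas phase.

That leaves the guesses, one by one. On the height of the climb, the blind forecast of 79.0 kcal/mol for the barrier in electronic energy above the minimum at the reactant end of the path at ωB97M-V/def2-TZVP//B3LYP-D3(BJ)/def2-SVP in the gas phase came out 2.7 kcal/mol too low. On the tertiary carbon's bond to hydrogen, the blind forecast of 1.55 Å for C8-H8 at the transition state came out 0.10 Å too long, which counts as a hit. On the methoxy side, the forecast of 1.45 Å for C3-H3 came out 0.02 Å too short, which counts as a hit. On where the saddle point lies, the blind forecast that the transition state would be late does not hold: the saddle point is central.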